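What sits on and around the reacting atoms? The reactant is `C=[C-:8]/[CH:4]=[C:2](/N)[N+:6](=[CH2:3])[CH2:9]C`. N6 carries a formal positive charge and three carbon neighbours: the methylene carbon C3 through a double bond, the ethyl carbon C9, and C2. C2 also bears an amino group and is drawn with a double bond to C4. C4 is bonded to C8, which carries the formal negative charge and a terminal methylene group. C9 holds a methyl group.

Which bonds have to change? In the product, `C=[C:8](/[CH:4]=[C:2](/N)[N:6]=[CH2:3])[CH2:9]C`, the ethyl group stands on C8. Between the two drawings C9-N6 breaks and C9-C8 forms. N6 and C8 are drawn without charge in the product. The atoms C9, N6, C2, C4 and C8 make up a ring of five at the transition state.

What would one expect from the drawings alone? The forecaster reasoned that cancelling two opposite charges should release much energy. It reasoned that C9-C8 should therefore still be long at the saddle point, while C9-N6 should already be noticeably stretched. Judged by bond order, the breaking bond was expected to be the further advanced of the two. The forecaster argued that a primary carbon inside a ring of five could not be attacked from the back, so that the transfer would be a constrained front-side displacement. It thought that this geometry, and the need to gather the spread-out negative charge on C8, would keep the barrier well above a trivial value. The forecaster pictured the amino group as helping the ethyl group to leave, and it thought the terminal methylene group would slightly dampen the reactivity of C8.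

How long are the two bonds at the saddle point? The calculation gives C9-N6 at 2.25 Å and C9-C8 at 2.58 Å at the transition state. On the breaking bond: the forecast of 2.05 Å for C9-N6 was 0.20 Å too short. On the forming bond: the forecast of 2.25 Å for C9-C8 was 0.33 Å too short.

How far has each bond come? For what comes next, bond orders are Wiberg bond orders in the IAO basis and charges are IAO charges, at B3LYP-D3(BJ)/def2-SVP on the data set's geometries. The calculation gives a bond order of 0.32 for C9-N6 at the transition state and a bond order of 0.26 for C9-C8. On how far each has come: C9-N6 has made 67% of its change in bond order, and C9-C8 has made 26% of its change in bond order. On the two changing bonds: the blind forecast that C9-N6 would be further along than C9-C8 at the transition state holds: at the transition state, C9-C8 is less advanced than C9-N6. For the pair as a whole, the two forming and breaking bonds have made 47% of their change in bond order on average at the transition state, and the saddle point is central.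

What of the bonds around the ring that are neither made nor broken? The calculation finds a bond order of 1.57 for C8-C4 at the transition state, a bond order of 1.25 for C2-C4 and a bond order of 1.65 for C3-N6.

Where does the charge sit on the three atoms of the transfer? The calculation puts C9 with a charge of -0.24 e, N6 with a charge of -0.13 e and C8 with a charge of 0.01 e.

How high is the barrier? A word on conventions comes in here: unless something else is named, an energy here is an electronic energy at B3LYP-D3/TZVP in the gas phase, and a barrier is counted from the reactant as the data set optimised it on its own. The RGD1 data set reports no path followed from this saddle point at a DFT level; it assigned the saddle point to this reaction with a trained classifier; the energies, at B3LYP-D3/TZVP, are the set's own, and the bond orders and charges are ours, at B3LYP-D3(BJ)/def2-SVP on the set's geometries. The data set lists this step in the opposite direction: the side told here as the reactant is the one that it lists as the product, and the barrier told here is counted from the data set's own energies of the saddle point and of that side. The calculation gives a 38.5 kcal/mol barrier in electronic energy at B3LYP-D3/TZVP in the gas phase (above the reactant as the data set optimised it on its own). On this height: the blind forecast of 28.0 kcal/mol for the barrier in electronic energy at B3LYP-D3/TZVP in the gas phase (above the reactant as the data set optimised it on its own) was 10.5 kcal/mol too low.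

How do the two sides compare? The calculation gives a reaction energy of -46.6 kcal/mol in electronic energy at B3LYP-D3/TZVP in the gas phase (between the molecules of the two sides, each as the data set optimised it on its own).

And the way back? For the return of the ethyl group to N6 the calculation gives a reverse barrier in electronic energy at B3LYP-D3/TZVP in the gas phase (above the product as the data set optimised it on its own) that comes to 85.1 kcal/mol.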